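`C[C:9]1=[N+:2]([O-:6])CCC1.CC(=O)[C:1](C)=[CH2:7]`

Let us start with what is on the board. Carbon C9 carries a methyl group and sits in a five-membered ring with N2, and N2 carries O6, with a positive formal charge on N2 and a negative one on O6. In the other molecule, C1 carries a methyl group and an acetyl group, and its double-bond partner C7 is a methylene end. Here is the step as we draw it: `C[C:9]1=[N+:2]([O-:6])CCC1.CC(=O)[C:1](C)=[CH2:7]>>CC(=O)[C@:1]1(C)[C@@:9]2(C)CCC[N:2]2[O:6][CH2:7]1`.

As drawn, from left to right, this step is a 1,3-dipolar cycloaddition of a nitrone to an alkene.

Reading across the arrow, we see two new bonds, C9-C1 and O6-C7. C9-N2 drops to a single bond, and C1-C7 drops to a single bond. The new bond C9-C1 joins two carbons that each carry a methyl group. The product has a second five-membered ring, made of C1, C9, N2, O6 and C7, and it shares C9-N2 with the old ring.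

The saddle point and the minima on both sides are optimised at B3LYP-D3(BJ)/def2-SVP, and every other level here is a single point on those geometries. At the saddle point the reacting atoms form a ring of five atoms, and the structure is exo, with the acetyl carbonyl group s-trans to the reacting C1-C7 double bond. How high does this saddle point stand? How far does the number differ from level to level, with the geometries held as they are? And what does each level give for the whole step?

Unless something else is named, an energy here is an electronic energy at B3LYP-D3(BJ)/def2-SVP in the gas phase and a barrier is counted from the separated molecules. For the saddle point, the calculation has a barrier of 9.2 kcal/mol at B3LYP-D3(BJ)/def2-SVP in the gas phase, in electronic energy, above the separated molecules. The whole step comes with a reaction energy of -17.9 kcal/mol at B3LYP-D3(BJ)/def2-SVP in the gas phase, in electronic energy, between the separate, relaxed molecules of the two sides. These two values are our reference for the rest of the board.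

We begin by swapping only the basis set, and that brings us to a barrier of 9.5 kcal/mol at B3LYP-D3(BJ)/6-31G(d)//B3LYP-D3(BJ)/def2-SVP in the gas phase, in electronic energy, above the separated molecules. Across the step, this level has a reaction energy of -18.4 kcal/mol at B3LYP-D3(BJ)/6-31G(d)//B3LYP-D3(BJ)/def2-SVP in the gas phase, in electronic energy, between the separate, relaxed molecules of the two sides. With B3LYP-D3(BJ)/def2-SVP as the reference, B3LYP-D3(BJ)/6-31G(d)//B3LYP-D3(BJ)/def2-SVP moves the barrier, counted from the separated molecules, by no more than 0.3 kcal/mol, in electronic energy in the gas phase: the two values count as about the same.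

Keeping that basis set, we come to a barrier of 21.7 kcal/mol at B3LYP/6-31G(d)//B3LYP-D3(BJ)/def2-SVP in the gas phase, in electronic energy, above the separated molecules. The step here carries a reaction energy of -6.4 kcal/mol at B3LYP/6-31G(d)//B3LYP-D3(BJ)/def2-SVP in the gas phase, in electronic energy, between the separate, relaxed molecules of the two sides. With B3LYP-D3(BJ)/def2-SVP as the reference, B3LYP/6-31G(d)//B3LYP-D3(BJ)/def2-SVP gives a barrier, counted from the separated molecules, that is 12.5 kcal/mol higher, in electronic energy in the gas phase.

Now we turn to three other functionals, and two of these levels share a basis set. The calculation then has a barrier of 13.5 kcal/mol at M06-2X/def2-TZVP//B3LYP-D3(BJ)/def2-SVP in the gas phase, in electronic energy, above the separated molecules. Beside it we write a reaction energy of -21.6 kcal/mol at M06-2X/def2-TZVP//B3LYP-D3(BJ)/def2-SVP in the gas phase, in electronic energy, between the separate, relaxed molecules of the two sides. With B3LYP-D3(BJ)/def2-SVP as the reference, M06-2X/def2-TZVP//B3LYP-D3(BJ)/def2-SVP gives a barrier, counted from the separated molecules, that is 4.3 kcal/mol higher, in electronic energy in the gas phase.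

The second level on that basis set brings a barrier of 13.0 kcal/mol at ωB97M-V/def2-TZVP//B3LYP-D3(BJ)/def2-SVP in the gas phase, in electronic energy, above the separated molecules. For the whole step we note a reaction energy of -23.6 kcal/mol at ωB97M-V/def2-TZVP//B3LYP-D3(BJ)/def2-SVP in the gas phase, in electronic energy, between the separate, relaxed molecules of the two sides. With B3LYP-D3(BJ)/def2-SVP as the reference, ωB97M-V/def2-TZVP//B3LYP-D3(BJ)/def2-SVP gives a barrier, counted from the separated molecules, that is 3.8 kcal/mol higher, in electronic energy in the gas phase.

The last level on our board has a basis set of its own, and there we read a barrier of 13.2 kcal/mol at ωB97X-D/6-311+G(d,p)//B3LYP-D3(BJ)/def2-SVP in the gas phase, in electronic energy, above the separated molecules. Its value for the step is a reaction energy of -20.6 kcal/mol at ωB97X-D/6-311+G(d,p)//B3LYP-D3(BJ)/def2-SVP in the gas phase, in electronic energy, between the separate, relaxed molecules of the two sides. With B3LYP-D3(BJ)/def2-SVP as the reference, ωB97X-D/6-311+G(d,p)//B3LYP-D3(BJ)/def2-SVP gives a barrier, counted from the separated molecules, that is 4.0 kcal/mol higher, in electronic energy in the gas phase.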